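On the board we have `CC(C)[C@@H]1[C@@H](C)[C@@H:2]2[N:3]=[N:9][C@H:6]1[CH:4]=[N:7]2>>CC(C)[C@@H]1[C@@H](C)[CH:2]=[N:7][CH:4]=[CH:6]1.[N:9]#[N:3]`. Look at the two bridgeheads, C2 and C6: each carries one hydrogen. The ring carbon next to C6 bears the isopropyl group, and the ring carbon next to C2 bears the methyl group. Three links join the bridgeheads: those two substituted carbons, the doubly bonded pair N3 and N9, and the doubly bonded pair C4 and N7, where C4 carries one hydrogen and N7 none.

Now we read the change from the two sides of the arrow. Two bonds break, C6-N9 and N3-C2, and the pair N9 and N3 leaves as a molecule with a triple bond. A six-membered ring stays behind, and in it C6-C4 rises to a double bond, C2-N7 rises to a double bond, and N7-C4 drops to a single bond. The step drawn here, read from left to right, is a retro-Diels-Alder loss of dinitrogen from the bridged adduct of an azine and an alkene or allene.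

So what do we want to know? How high is the saddle point of this step? How far does that number differ from level to level on the same structures? And what reaction energy does each level give?

The saddle point and the minima on both sides are optimised at B3LYP-D3(BJ)/def2-SVP, and each other level we name is a single point on those structures. Energies are given in electronic energy at B3LYP-D3(BJ)/def2-SVP in the gas phase and a barrier is counted from the reactant at its lowest located minimum, unless something else is named. The calculation gives this step an 8.4 kcal/mol barrier above the reactant at its lowest located minimum, in electronic energy at B3LYP-D3(BJ)/def2-SVP in the gas phase. With another functional on the same basis set, we write down a 12.2 kcal/mol barrier above the reactant at its lowest located minimum, in electronic energy at PBE0-D3(BJ)/def2-SVP//B3LYP-D3(BJ)/def2-SVP in the gas phase. Now the basis set in the name changes as well, and the first of three entries is a 10.3 kcal/mol barrier above the reactant at its lowest located minimum, in electronic energy at M06-2X/def2-TZVP//B3LYP-D3(BJ)/def2-SVP in the gas phase. Beside it on the board goes a 12.1 kcal/mol barrier above the reactant at its lowest located minimum, in electronic energy at ωB97X-D/def2-TZVP//B3LYP-D3(BJ)/def2-SVP in the gas phase. The last entry is an 11.7 kcal/mol barrier above the reactant at its lowest located minimum, in electronic energy at ωB97M-V/def2-TZVP//B3LYP-D3(BJ)/def2-SVP in the gas phase.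

Now the far end of the path, with the levels in the same order. We begin with a reaction energy that comes to -29.5 kcal/mol between the separate, relaxed molecules of the two sides, in electronic energy at B3LYP-D3(BJ)/def2-SVP in the gas phase. The second line on the board holds a reaction energy that comes to -21.2 kcal/mol between the separate, relaxed molecules of the two sides, in electronic energy at PBE0-D3(BJ)/def2-SVP//B3LYP-D3(BJ)/def2-SVP in the gas phase. Under it we note a reaction energy that comes to -34.6 kcal/mol between the separate, relaxed molecules of the two sides, in electronic energy at M06-2X/def2-TZVP//B3LYP-D3(BJ)/def2-SVP in the gas phase. Then comes a reaction energy that comes to -32.9 kcal/mol between the separate, relaxed molecules of the two sides, in electronic energy at ωB97X-D/def2-TZVP//B3LYP-D3(BJ)/def2-SVP in the gas phase. The list closes with a reaction energy that comes to -32.5 kcal/mol between the separate, relaxed molecules of the two sides, in electronic energy at ωB97M-V/def2-TZVP//B3LYP-D3(BJ)/def2-SVP in the gas phase.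

Back to the saddle point: how far does each barrier stand from the one we began with? We keep the same order once more. For the entry that shares its basis set with the geometry's level, set against B3LYP-D3(BJ)/def2-SVP, PBE0-D3(BJ)/def2-SVP//B3LYP-D3(BJ)/def2-SVP raises the barrier, counted from the reactant at its lowest located minimum, by 3.8 kcal/mol; both barriers are in electronic energy in the gas phase. We move down the board, and set against B3LYP-D3(BJ)/def2-SVP, M06-2X/def2-TZVP//B3LYP-D3(BJ)/def2-SVP raises the barrier, counted from the reactant at its lowest located minimum, by 1.9 kcal/mol; both barriers are in electronic energy in the gas phase. On the next line, set against B3LYP-D3(BJ)/def2-SVP, ωB97X-D/def2-TZVP//B3LYP-D3(BJ)/def2-SVP raises the barrier, counted from the reactant at its lowest located minimum, by 3.7 kcal/mol; both barriers are in electronic energy in the gas phase. And for the final entry, set against B3LYP-D3(BJ)/def2-SVP, ωB97M-V/def2-TZVP//B3LYP-D3(BJ)/def2-SVP raises the barrier, counted from the reactant at its lowest located minimum, by 3.3 kcal/mol; both barriers are in electronic energy in the gas phase.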